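`o1[cH:7][cH:4][cH:2][cH:1]1.CC/[CH:3]=[CH:6]/[N+](=O)[O-]`

Two new bonds have to be made here, C7-C3 and C1-C6, and nothing is cut outright. The partners are the five-membered ring `o1[cH:7][cH:4][cH:2][cH:1]1` and the nitroalkene `CC/[CH:3]=[CH:6]/[N+](=O)[O-]`. C7 and C1 are the two ring carbons next to the oxygen. C3 carries the ethyl group and C6 carries the nitro group.

The rest of the bookkeeping can be read off the drawings. C3-C6 drops to a single bond. C7-C4 drops to a single bond, and C2-C1 drops to a single bond as well. C4-C2 rises to a double bond. What comes out is the oxygen-bridged bicycle `CC[C@@H:3]1[C@@H:7]2O[C@@H:1]([CH:2]=[CH:4]2)[C@H:6]1[N+](=O)[O-]`, with the ethyl and nitro groups on neighbouring carbons. At the saddle point the reacting atoms form a ring of six atoms, and the approach is endo.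

As somebody who wants to use such a number, I ask two things. How high is the climb to that saddle point? And what does the answer look like when the same structures are handed to other levels?

One convention has to come in ahead of any energy: energies are given in electronic energy at B3LYP-D3(BJ)/def2-SVP in the gas phase, unless something else is named, and a barrier is counted from the separated molecules. The saddle point and the minima on both sides were optimised there, and every other level is a single point on those structures. For the climb the calculation finds a barrier of 14.3 kcal/mol in electronic energy above the separated molecules at B3LYP-D3(BJ)/def2-SVP in the gas phase. The bicycle is reached with a reaction energy in electronic energy between the separate, relaxed molecules of the two sides at B3LYP-D3(BJ)/def2-SVP in the gas phase that comes to -9.4 kcal/mol.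

I begin with the level that keeps the functional and takes another basis set. It returns a barrier of 12.9 kcal/mol in electronic energy above the separated molecules at B3LYP-D3(BJ)/6-31G(d)//B3LYP-D3(BJ)/def2-SVP in the gas phase. Against the starting value, in electronic energy in the gas phase, the change from B3LYP-D3(BJ)/def2-SVP to B3LYP-D3(BJ)/6-31G(d)//B3LYP-D3(BJ)/def2-SVP lowers the barrier, counted from the separated molecules, by 1.4 kcal/mol. Across the whole step it comes with a reaction energy in electronic energy between the separate, relaxed molecules of the two sides at B3LYP-D3(BJ)/6-31G(d)//B3LYP-D3(BJ)/def2-SVP in the gas phase that comes to -11.4 kcal/mol.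

Next is the level where functional and basis set are both exchanged. Here the same structures show a barrier of 15.2 kcal/mol in electronic energy above the separated molecules at M06-2X/6-311+G(d,p)//B3LYP-D3(BJ)/def2-SVP in the gas phase. As for the difference, in electronic energy in the gas phase, the change from B3LYP-D3(BJ)/def2-SVP to M06-2X/6-311+G(d,p)//B3LYP-D3(BJ)/def2-SVP moves the barrier, counted from the separated molecules, by 0.9 kcal/mol, which counts as about the same. The product side has a reaction energy in electronic energy between the separate, relaxed molecules of the two sides at M06-2X/6-311+G(d,p)//B3LYP-D3(BJ)/def2-SVP in the gas phase that comes to -13.2 kcal/mol.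

The remaining two levels share a third functional and differ in basis set. What do they make of the climb? On the same geometries, one of the two yields a barrier of 16.2 kcal/mol in electronic energy above the separated molecules at ωB97X-D/def2-SVP//B3LYP-D3(BJ)/def2-SVP in the gas phase. In this case in electronic energy in the gas phase, the change from B3LYP-D3(BJ)/def2-SVP to ωB97X-D/def2-SVP//B3LYP-D3(BJ)/def2-SVP raises the barrier, counted from the separated molecules, by 1.9 kcal/mol. The step as a whole is given a reaction energy in electronic energy between the separate, relaxed molecules of the two sides at ωB97X-D/def2-SVP//B3LYP-D3(BJ)/def2-SVP in the gas phase that comes to -15.6 kcal/mol.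

With the other basis set, the computed value is a barrier of 20.1 kcal/mol in electronic energy above the separated molecules at ωB97X-D/def2-TZVP//B3LYP-D3(BJ)/def2-SVP in the gas phase. The energy of the step is a reaction energy in electronic energy between the separate, relaxed molecules of the two sides at ωB97X-D/def2-TZVP//B3LYP-D3(BJ)/def2-SVP in the gas phase that comes to -11.0 kcal/mol. For the climb, in electronic energy in the gas phase, the change from B3LYP-D3(BJ)/def2-SVP to ωB97X-D/def2-TZVP//B3LYP-D3(BJ)/def2-SVP raises the barrier, counted from the separated molecules, by 5.8 kcal/mol.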